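At the saddle point of `[N-:8]=[N+:7]=[O:2].c1coc(C[C:6]#[CH:9])n1>>c1coc(C[c:6]2[o:2][n:7][n:8][cH:9]2)n1` the reacting atoms form a ring of five atoms, which runs from O2 through N7, N8 and C9 to C6 and closes on O2. Each partner brings its own share of that ring. Nitrous oxide is a chain of three atoms: N8 at one end with a formal negative charge, N7 in the middle with a formal positive charge, O2 at the other end. The alkyne is terminal: C9 carries a hydrogen, and C6 carries the methylene group that links it to a five-membered ring holding one oxygen and one nitrogen. Two bonds form, O2-C6 and N8-C9. O2-N7 drops to a single bond, and C6-C9 drops from a triple to a double bond. On the right of the arrow stands a new five-membered ring, with the methylene group on C6 and the hydrogen on C9. As drawn, from left to right, this step is a 1,3-dipolar cycloaddition of nitrous oxide to an alkyne.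

The saddle point and the minima on both sides were optimised at B3LYP-D3(BJ)/def2-SVP in gas phase; every other level here is a single point on those structures. How high is the barrier at that level? How far does the number differ from level to level, and what does the dispersion term do to it? For the energies of this step, unless the sentence names something else, read every energy as electronic energy at B3LYP-D3(BJ)/def2-SVP in the gas phase and every barrier as measured from the separated molecules.

The shifts come ahead of the barriers, with the dispersion term as the opening case: at B3LYP-D3(BJ)/def2-SVP, in electronic energy, the D3(BJ) dispersion term lowers the barrier, counted from the separated molecules, by 3.8 kcal/mol. Next comes a change of basis set alone, and from B3LYP-D3(BJ)/def2-SVP to B3LYP-D3(BJ)/def2-TZVP//B3LYP-D3(BJ)/def2-SVP the barrier, counted from the separated molecules, rises by 3.1 kcal/mol; both barriers are in electronic energy in the gas phase. A change of functional at the basis set of the optimisation is the following case, and from B3LYP-D3(BJ)/def2-SVP to PBE0-D3(BJ)/def2-SVP//B3LYP-D3(BJ)/def2-SVP the barrier, counted from the separated molecules, moves by 0.4 kcal/mol: the two values count as about the same; both barriers are in electronic energy in the gas phase. Functional and basis set change at once in the remaining case, where from B3LYP-D3(BJ)/def2-SVP to ωB97X-D/6-311+G(d,p)//B3LYP-D3(BJ)/def2-SVP the barrier, counted from the separated molecules, rises by 5.6 kcal/mol; both barriers are in electronic energy in the gas phase.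

Now the barriers themselves, in the same order of levels. The level of the optimisation carries a 22.5 kcal/mol barrier at B3LYP-D3(BJ)/def2-SVP in the gas phase, in electronic energy, above the separated molecules. Leaving out the dispersion term, the calculation arrives at a 26.3 kcal/mol barrier at B3LYP/def2-SVP//B3LYP-D3(BJ)/def2-SVP in the gas phase, in electronic energy, above the separated molecules. The change of basis set brings a 25.6 kcal/mol barrier at B3LYP-D3(BJ)/def2-TZVP//B3LYP-D3(BJ)/def2-SVP in the gas phase, in electronic energy, above the separated molecules. The change of functional brings a 22.9 kcal/mol barrier at PBE0-D3(BJ)/def2-SVP//B3LYP-D3(BJ)/def2-SVP in the gas phase, in electronic energy, above the separated molecules. The remaining level assigns this saddle point a 28.1 kcal/mol barrier at ωB97X-D/6-311+G(d,p)//B3LYP-D3(BJ)/def2-SVP in the gas phase, in electronic energy, above the separated molecules.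

What is the energy of the step as a whole, from level to level? The level of the optimisation carries a -47.4 kcal/mol reaction energy at B3LYP-D3(BJ)/def2-SVP in the gas phase, in electronic energy, between the separate, relaxed molecules of the two sides. Leaving out the dispersion term, the step has a -43.4 kcal/mol reaction energy at B3LYP/def2-SVP//B3LYP-D3(BJ)/def2-SVP in the gas phase, in electronic energy, between the separate, relaxed molecules of the two sides. The change of basis set brings a -41.3 kcal/mol reaction energy at B3LYP-D3(BJ)/def2-TZVP//B3LYP-D3(BJ)/def2-SVP in the gas phase, in electronic energy, between the separate, relaxed molecules of the two sides. The change of functional brings a -53.3 kcal/mol reaction energy at PBE0-D3(BJ)/def2-SVP//B3LYP-D3(BJ)/def2-SVP in the gas phase, in electronic energy, between the separate, relaxed molecules of the two sides. The remaining level assigns the step a -46.4 kcal/mol reaction energy at ωB97X-D/6-311+G(d,p)//B3LYP-D3(BJ)/def2-SVP in the gas phase, in electronic energy, between the separate, relaxed molecules of the two sides.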